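The forecaster had only the drawn structures, the list of bonds that change, and the level and medium of the question. It had no energy, no length and no bond order to lean on. The step itself is `[H]/N=[CH:8]\[CH2:2]O.[O-:5][NH+:4]=[CH2:9]>>[H]/N=[CH:8]\[O:5][NH:4][CH2:9][CH2:2]O`. To fix the names, partner A is `[CH2:9]=[NH+:4][O-:5]`, which bears N4, O5 and C9, and partner B is `[H]/N=[CH:8]\[CH2:2]O`, which bears C2 and C8. Reading the drawing, C2 carries a hydroxyl group and is joined to the imine carbon C8. C2-C8 breaks. C2-C9 forms, and C8-O5 forms as well. The product is an open chain, `[H]/N=[CH:8]\[O:5][NH:4][CH2:9][CH2:2]O`, in which O5 links C8 to N4 and C9 links N4 to C2.

From these structures the forecaster reasoned that a saturated carbon is a poor migrating group. It argued that C2 would have to keep a partial bond to C8 and to C9 in a stretched cyclic arrangement. The forecaster thought that the oxygen end of the dipole should attack the imine carbon readily and should help the transfer. It still expected a high barrier, because a carbon-carbon bond would have to be stretched while the new one would form at an awkward geometry. The forecaster pictured the migrating carbon roughly midway between its two neighbours, and it expected the breaking bond to be a little shorter than the forming one. The transition state should therefore be central, in the forecaster's view.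

Now to the optimised saddle point, where the reacting atoms C2, C8, O5, N4 and C9 make a ring of five atoms. The geometry comes before any energy. For the new carbon-carbon contact the calculation finds C2-C9 measuring 2.46 Å at the transition state, against C2-C9 measuring 1.54 Å at the product end of the path. The blind forecast of 2.20 Å for C2-C9 at the transition state came out 0.26 Å too short. The old carbon-carbon bond starts with C2-C8 measuring 1.52 Å at the reactant end of the path, and the saddle point has C2-C8 measuring 2.03 Å at the transition state. On this distance, the forecast of 2.10 Å for C2-C8 came out 0.07 Å too long, which counts as a hit. The third contact, from oxygen to the imine carbon, appears as C8-O5 measuring 1.61 Å.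

Lengths say where the atoms are; how much bonding there is takes another measure. A word on that measure: the charges are IAO charges and the bond orders are of Wiberg's kind, in the IAO basis, at B3LYP-D3(BJ)/def2-SVP. By it, C8-O5 has covered 64% of the way to its product bond order at the transition state, while C2-C8 has covered 47% of the way to its product bond order and C2-C9 has covered 26% of the way to its product bond order. In the sequence of events, along the path C2-C9 lags behind C8-O5, and along the path the bonds change in one stage. Averaged over the set, the three forming and breaking bonds have made 46% of their change in bond order on average at the transition state. As to where the saddle point lies between the two ends, the blind forecast that the transition state would be central holds: this is a central transition state.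

What does it cost to bring the two molecules into this arrangement? The convention for the energies is this: unless something else is named, an energy here is an electronic energy at ωB97M-V/def2-TZVP on geometries from B3LYP-D3(BJ)/def2-SVP in the gas phase, and a barrier is counted from the separated molecules. Bending each molecule into its shape at the saddle point has its own price, and the electronic distortion energy of partner B at B3LYP-D3(BJ)/def2-SVP in the gas phase, 70.1 kcal/mol, is larger than that of partner A, 16.5 kcal/mol. Against this stands an electronic interaction energy of -24.6 kcal/mol between the two distorted partners at the transition state at B3LYP-D3(BJ)/def2-SVP in the gas phase. Electron flow between the two molecules is also on hand: partner A has given up 0.15 e of charge at the transition state.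

That leaves the height of the climb. With the geometry method itself one obtains a 61.9 kcal/mol barrier in electronic energy above the separated molecules at B3LYP-D3(BJ)/def2-SVP in the gas phase. A second functional on the same structures yields a 66.0 kcal/mol barrier in electronic energy above the separated molecules at M06-2X/def2-TZVP//B3LYP-D3(BJ)/def2-SVP in the gas phase. The reference treatment returns a 67.7 kcal/mol barrier in electronic energy above the separated molecules at ωB97M-V/def2-TZVP//B3LYP-D3(BJ)/def2-SVP in the gas phase. The blind forecast of 45.0 kcal/mol for the barrier in electronic energy above the separated molecules at ωB97M-V/def2-TZVP//B3LYP-D3(BJ)/def2-SVP in the gas phase came out 22.7 kcal/mol too low.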